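`C[N:8]([SiH3:1])[C:4](C(F)F)=[O:5]`

Bonds to make and break: Si1-O5 and Si1-N8, in the step `C[N:8]([SiH3:1])[C:4](C(F)F)=[O:5]>>C/[N:8]=[C:4](\C(F)F)[O:5][SiH3:1]`. As drawn, from left to right, this step is a 1,3-shift of a silyl group from nitrogen to oxygen. On the left stands an amide. N8 carries three groups: a methyl group, the silyl group at Si1, and the carbonyl carbon C4. C4 has O5 as its double-bonded partner and a difluoromethyl group as its third substituent, and that group's carbon bears one hydrogen and two fluorines. Si1 bears three hydrogens. On the right stands a silyl imidate, an isomer of the amide. Si1 passes from N8 to O5: Si1-O5 forms and Si1-N8 breaks. N8-C4 rises to a double bond, and C4-O5 drops to a single bond. On the product side, N8 has two neighbours, C4 and the methyl carbon, and O5 has two, C4 and Si1. Neither side carries a formal charge. Only the level of the energy changes: the geometries are those of B3LYP-D3(BJ)/def2-SVP; electronic energies in the gas phase are used throughout; a reaction energy is the difference between the reactant and the product, each at its lowest located minimum. This step's reaction energy is 6.2 kcal/mol at B3LYP-D3(BJ)/def2-SVP and 4.3 kcal/mol at B3LYP-D3(BJ)/def2-TZVP: the reaction energy shifts by -1.9 kcal/mol. In this class, with 198 steps counted, the shift has its median at -1.7 kcal/mol; -2.3 kcal/mol to -1.5 kcal/mol holds eight of ten; this step is among those counted and lies inside that span. On a further step of the class, the estimate of the reaction energy at B3LYP-D3(BJ)/def2-TZVP is the value at B3LYP-D3(BJ)/def2-SVP less 1.7 kcal/mol, with a margin of 0.6 kcal/mol, as far as that span reaches from the median; the margin tells how well the one level can stand in for the other in this class, not how accurate either is. This step by the rule: 6.2 kcal/mol less 1.7 kcal/mol comes to 4.5 kcal/mol; the calculation at B3LYP-D3(BJ)/def2-TZVP has 4.3 kcal/mol; the difference, 0.2 kcal/mol, is inside the margin.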